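What the forecaster could see was the pair of reactants, `C=C1O[CH:6]1[OH:3]` and `O=[C:9]=[NH:5]`, the pair of products, `C=C1O[C:6]1=[O:3]` and `O=[CH:9][NH2:5]`, and the list of bonds that change. What it could not see was any number of the calculation: no energy, no length, no bond order.

The drawn structures say this much. In the first reactant C6 is a member of a three-membered ring and carries H6 as well as the hydroxyl group O3-H3. In the second reactant C9 sits between an oxygen atom and N5. Between reactants and products C6-H6 breaks and C9-H6 forms. Likewise O3-H3 breaks and N5-H3 forms. On the product side C6-O3 rises to a double bond, and C9-N5 drops to a single bond. The reacting atoms C6, H6, C9, N5, H3 and O3 form a ring of six atoms at the transition state.

On the barrier, the forecaster reasoned from what double hydrogen transfers through a ring of this size would usually cost. It expected the second reactant to pay a price for bending at C9 to accept H6. The forecaster thought that the ring oxygen on C6 would help by steadying positive charge that should develop there as H6 leaves with hydride character. It expected the growing tension in the small ring to work against that help, and it expected the compactness of the transition state to bring the energy down somewhat. On the geometry, the forecaster pictured the transfer of H6 between the two carbon atoms as the more advanced one, with a markedly stretched C6-H6. It reasoned that N5 would become basic only once C9 had begun to accept H6, so that O3-H3 should be stretched only moderately. The forecaster judged that one transfer far gone, the other less so, and an energy balance expected to be nearly even would make a central transition state.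

The energies are electronic energies at B3LYP-D3/TZVP in the gas phase, each side as the set optimised it, each molecule on its own: the energies and the saddle point come from the RGD1 data set, which assigned the saddle point to this reaction with a trained classifier and reports no path followed from it at a DFT level. Ours are the bond orders (Wiberg, IAO basis) and the IAO charges, at B3LYP-D3(BJ)/def2-SVP on the set's geometries.

The geometry of the saddle point comes before the energies. On the carbon side, the optimised structure has C6-H6 at 1.23 Å at the transition state and C9-H6 at 1.51 Å. For the breaking bond of this pair, the forecast of 1.35 Å for C6-H6 is 0.12 Å longer than the calculated value and counts as a hit. On the side of the heteroatoms the same structure shows O3-H3 at 1.39 Å and N5-H3 at 1.13 Å. The forecast of 1.15 Å for O3-H3 is 0.24 Å shorter than the calculated value.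

The bond orders put the same four bonds on a common scale. Among the breaking bonds, the bond order of O3-H3 at the transition state, 0.27, is smaller than that of C6-H6, 0.61. Among the forming bonds, the bond order of N5-H3 at the transition state, 0.61, is larger than that of C9-H6, 0.29. Expressed as shares of each bond's change, C6-H6 has made 34% of its change in bond order at the transition state, and O3-H3 has made 68% of its change in bond order. For the two transfers set side by side, at the transition state, O3-H3 is further along than C6-H6. The forecaster's guess that the transfer of H6 would be the more advanced one does not hold. The two bonds that only change their order appear as C6-O3 with a bond order of 1.41 at the transition state and C9-N5 with a bond order of 1.53. On average the four forming and breaking bonds stand at 50% of their change in bond order. As to where the saddle point stands between the two sides, the blind forecast that the transition state would be central holds: the saddle point is central.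

The energies remain. The balance of the two sides is a reaction energy that comes to -2.6 kcal/mol. The back reaction has a reverse barrier of 39.3 kcal/mol above the separate products. In the forward direction the calculation finds a barrier above the separate reactants that comes to 36.7 kcal/mol. Against that figure, the blind forecast of 30.0 kcal/mol for the barrier lies 6.7 kcal/mol under the calculated value.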